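Two bonds have to be made in `C[C:4]#[N+:8][CH2-:5].C/[CH:6]=[CH:2]\OC(F)(F)F>>C[C:4]1=[N:8][CH2:5][C@H:2](OC(F)(F)F)[C@@H:6]1C`, C4-C6 and C5-C2, and none is drawn as broken. In `C[C:4]#[N+:8][CH2-:5]`, C4 carries the methyl group, C5 is the methylene end, and N8 stands between them. In `C/[CH:6]=[CH:2]\OC(F)(F)F`, C6 carries a methyl group and C2 the trifluoromethoxy group, and C6-C2 drops to a single bond in the product, while C4-N8 of the other partner drops from a triple to a double bond. C4-C6 and C5-C2 close a five-membered ring through N8, with the methyl group of C6 and the trifluoromethoxy group of C2 as its neighbouring substituents. As drawn, from left to right, this step is a 1,3-dipolar cycloaddition of a nitrile ylide to an alkene.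

A barrier quoted for this step is a barrier at some level. How high does the saddle point stand above the separated molecules, how much energy does the step give up, and how far do these numbers differ from level to level? The saddle point and the minima on both sides were optimised at B3LYP-D3(BJ)/def2-SVP, and each further level here is a single point on those geometries. The setting, unless another is named: electronic energy, B3LYP-D3(BJ)/def2-SVP, the gas phase, with a barrier measured from the separated molecules. The step has a barrier that comes to 4.9 kcal/mol above the separated molecules, in electronic energy at B3LYP-D3(BJ)/def2-SVP in the gas phase. Its two sides are linked by a reaction energy that comes to -71.8 kcal/mol between the separate, relaxed molecules of the two sides, in electronic energy at B3LYP-D3(BJ)/def2-SVP in the gas phase.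

Take PBE0-D3(BJ)/def2-TZVP next. The single point there yields a barrier that comes to 5.9 kcal/mol above the separated molecules, in electronic energy at PBE0-D3(BJ)/def2-TZVP//B3LYP-D3(BJ)/def2-SVP in the gas phase. For the two sides it yields a reaction energy that comes to -77.8 kcal/mol between the separate, relaxed molecules of the two sides, in electronic energy at PBE0-D3(BJ)/def2-TZVP//B3LYP-D3(BJ)/def2-SVP in the gas phase. What is the shift in the barrier? In electronic energy in the gas phase, the change from B3LYP-D3(BJ)/def2-SVP to PBE0-D3(BJ)/def2-TZVP//B3LYP-D3(BJ)/def2-SVP moves the barrier, counted from the separated molecules, by 1.0 kcal/mol: the two values count as about the same.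

Two levels remain, and their names put them side by side. What does the step come to at ωB97M-V/def2-TZVP? The calculation there arrives at a barrier that comes to 7.7 kcal/mol above the separated molecules, in electronic energy at ωB97M-V/def2-TZVP//B3LYP-D3(BJ)/def2-SVP in the gas phase. Its companion for the two sides is a reaction energy that comes to -78.8 kcal/mol between the separate, relaxed molecules of the two sides, in electronic energy at ωB97M-V/def2-TZVP//B3LYP-D3(BJ)/def2-SVP in the gas phase. Now the shift for this pair of levels. In electronic energy in the gas phase, the change from B3LYP-D3(BJ)/def2-SVP to ωB97M-V/def2-TZVP//B3LYP-D3(BJ)/def2-SVP raises the barrier, counted from the separated molecules, by 2.8 kcal/mol.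

One single point remains. The saddle point stands there with a barrier that comes to 9.2 kcal/mol above the separated molecules, in electronic energy at ωB97X-D/def2-TZVP//B3LYP-D3(BJ)/def2-SVP in the gas phase. The two sides of the step come with a reaction energy that comes to -76.5 kcal/mol between the separate, relaxed molecules of the two sides, in electronic energy at ωB97X-D/def2-TZVP//B3LYP-D3(BJ)/def2-SVP in the gas phase. One shift is left to state. In electronic energy in the gas phase, the change from B3LYP-D3(BJ)/def2-SVP to ωB97X-D/def2-TZVP//B3LYP-D3(BJ)/def2-SVP raises the barrier, counted from the separated molecules, by 4.3 kcal/mol.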